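`CO[C:3](C(=[OH+])[C:5](C(C)(C)C)=[CH2:4])=[CH2:6]`

The bonds at stake, C6-C4, C6-C3 and C5-C4, all sit in this reaction: `CO[C:3](C(=[OH+])[C:5](C(C)(C)C)=[CH2:4])=[CH2:6]>>CO[C+:3]1C(O)=[C:5](C(C)(C)C)[CH2:4][CH2:6]1`. The step drawn here, read from left to right, is a Nazarov cyclisation.

Start with the reactant, `[CH2:6]=[C:3](OC)C(=[OH+])[C:5](=[CH2:4])C(C)(C)C`. It is an open chain of five carbons, running C6, C3, the central carbon, C5, C4. The central carbon is the one unlabelled atom of the five, and it carries a protonated carbonyl oxygen: a double bond from carbon to oxygen, one hydrogen on that oxygen, and the formal positive charge there. C3 bears a methoxy group and is doubly bonded to the methylene end C6. C5 bears a tert-butyl group and is doubly bonded to the other methylene end, C4. So both termini are bare methylene carbons, and both substituents sit on the two carbons flanking the central carbon.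

C6-C4 is the bond to form, and it joins the two methylene ends. C6-C3 drops to a single bond, and C5-C4 drops to a single bond. Nothing is drawn as broken: each atom of the chain stays attached to its neighbours, and no hydrogen moves.

The product, `CO[C+:3]1[CH2:6][CH2:4][C:5](C(C)(C)C)=C1O`, has a new five-membered ring made of C3, C6, C4, C5 and the central carbon. C3 now bears the formal positive charge along with its methoxy group. The oxygen is a neutral hydroxyl group on the central carbon, and that carbon is doubly bonded to C5, which still carries the tert-butyl group.

Both barriers are electronic energies in the gas phase, counted from the reactant at its lowest located minimum, on geometries from B3LYP-D3(BJ)/def2-SVP. -0.5 kcal/mol: by so much this step's barrier moves from B3LYP-D3(BJ)/def2-SVP, 11.8 kcal/mol, to B3LYP-D3(BJ)/def2-TZVP, 11.3 kcal/mol. Among the 73 steps of its class computed alike the median move is -0.4 kcal/mol; between -1.4 kcal/mol and +0.2 kcal/mol lie eight of ten: this step lies inside that span. A small median move, -0.4 kcal/mol: what counts on a next step of this class computed alike is the allowance, 1.0 kcal/mol around the barrier at B3LYP-D3(BJ)/def2-SVP with the median added: it held in eight of ten or more of these steps. This step's own sum, 11.4 kcal/mol, misses its barrier at B3LYP-D3(BJ)/def2-TZVP by 0.1 kcal/mol: within the allowance; taken as it is, the barrier at B3LYP-D3(BJ)/def2-SVP misses that at B3LYP-D3(BJ)/def2-TZVP by 0.5 kcal/mol; this step is itself among the 73 steps counted.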